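I start with what is drawn. The reactant is `C[CH:1]([NH2:6])[NH:9][CH2:7]O`. C1 carries a methyl group, the amino nitrogen N6 and the bridging nitrogen N9. N9 bears one hydrogen and links C1 to C7. C7 carries a hydroxyl group and H7. The chain from N6 runs through C1, N9 and C7 to H7.

Now the products. One is `C[CH-:1]/[NH+:9]=[CH:7]\O`, the other is ammonia, `[NH3:6]`. In the fragment that keeps the carbon atoms, C1 is drawn with a negative formal charge and N9 with a positive one. N9 is drawn doubly bonded to C7, and the hydroxyl group stays on C7. The methyl group stays on C1.

I list the bonds. C1-N6 breaks. C7-H7 breaks. N6-H7 forms. The amino group leaves C1 and takes H7 from C7 with it. I commit to that bookkeeping.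

What is open? How high is the barrier? Where on the path does the transition state lie? Does H7 leave C7 while it binds to N6, or does one of these two changes come ahead of the other?

I need conventions. For the bonds, bond orders are Wiberg bond orders in the IAO basis. For the energies, what follows is electronic energy at B3LYP-D3(BJ)/def2-SVP in the gas phase wherever nothing else is named, with each barrier counted from the minimum at the reactant end of the path.

I walk the path from the reactant end. At the first stop I look at three things: the distance from H7 to N6, the length of C1-N6, and the length of C7-H7. Here is where the atoms stand: 1% into the stretch of the path in which the bonds change, the electronic energy at B3LYP-D3(BJ)/def2-SVP in the gas phase stands at 15.1 kcal/mol above the minimum at the reactant end of the path; N6-H7 is 1.99 Å long (bond order 0.04), C1-N6 is 1.68 Å long (0.92), C7-H7 is 1.09 Å long (0.89).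

Next question. Where is the top? In the calculation, the transition state comes at 46% of the stretch of the path in which the bonds change. I want the same three bonds at that place. There, 46% into the stretch of the path in which the bonds change, the electronic energy at B3LYP-D3(BJ)/def2-SVP in the gas phase stands at 70.8 kcal/mol above the minimum at the reactant end of the path; N6-H7 is 1.13 Å long (bond order 0.66), C1-N6 is 2.04 Å long (0.40), C7-H7 is 1.73 Å long (0.27).

That gives me the height. The path's own summit amounts to a 70.8 kcal/mol barrier in electronic energy above the minimum at the reactant end of the path at B3LYP-D3(BJ)/def2-SVP in the gas phase. On the same geometries, the second method yields a 76.2 kcal/mol barrier in electronic energy above the minimum at the reactant end of the path at ωB97M-V/def2-TZVP//B3LYP-D3(BJ)/def2-SVP in the gas phase.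

How does the summit rank by bond progress? The computed answer: judged by how far the bond changes have come, the transition state is late.

I move on to the far side of the summit. What to look at now is H7 against its new partner N6 and its old partner C7, and the gap between C1 and the departing nitrogen. On this side, 75% into the stretch of the path in which the bonds change, the electronic energy at B3LYP-D3(BJ)/def2-SVP in the gas phase stands at 62.9 kcal/mol above the minimum at the reactant end of the path; N6-H7 is 1.04 Å long (bond order 0.84), C1-N6 is 2.33 Å long (0.11), C7-H7 is 2.04 Å long (0.09).

One question is left, the transfer of H7 itself. It involves two bonds that share one atom. How are the two timed? At the summit, at the transition state, C7-H7 and N6-H7 are about equally far along. Over the whole walk, along the path C7-H7 and N6-H7 change together.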